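Next to the reacting atoms of `C[C@]1([N+](=O)[O-])C[C@H:7]2[CH:8]=[CH:3][C@@H:4]1[C:2](=O)[O:1]2>>O=[C:2]=[O:1].C[C@]1([N+](=O)[O-])C[CH:7]=[CH:8][CH:3]=[CH:4]1` stand a methyl group and a nitro group, both on one unlabelled ring carbon that is bonded to C4. The step drawn here, read from left to right, is a retro-Diels-Alder loss of carbon dioxide from the bicyclic adduct of a 2-pyrone and an alkene. The reactant, `C[C@]1([N+](=O)[O-])C[C@H:7]2[CH:8]=[CH:3][C@@H:4]1[C:2](=O)[O:1]2`, is a bicycle of three six-membered rings that share two bridgehead carbons. C4 and C7 are those bridgeheads, and each carries one hydrogen. Three bridges of two atoms run between them: C3 and C8, joined by a double bond; C2 and O1, a lactone link in which C2 also bears a carbonyl oxygen; and the carbon with the methyl and nitro groups, paired with a methylene group bonded to C7. Two molecules stand on the product side. The first, `O=[C:2]=[O:1]`, is carbon dioxide, made up of C2, O1 and the carbonyl oxygen. The second, `C[C@@]1([N+](=O)[O-])[CH:4]=[CH:3][CH:8]=[CH:7]C1`, is a cyclohexadiene in which the substituted carbon and the methylene group close the ring between C4 and C7. Two bonds break, C4-C2 and C7-O1. No new bond joins atoms that were apart in the reactant. C4-C3 rises to a double bond, C8-C7 rises to a double bond, and O1-C2 rises to a double bond. C3-C8 drops to a single bond. By reaction energy is meant the difference between the separate, relaxed molecules of the two sides; one set of geometries, optimised at B3LYP-D3(BJ)/def2-SVP, serves both levels; the energies are electronic, in the gas phase. This step's reaction energy reads -3.8 kcal/mol at M06-2X/def2-TZVP and -2.3 kcal/mol at ωB97M-V/def2-TZVP, a shift of +1.5 kcal/mol. For this class (384 counted steps), the shift has a median of +1.8 kcal/mol, eight of ten from +1.4 kcal/mol to +2.4 kcal/mol; this step is among those counted and lies inside that span. As to a further step of the class, the class's rule gives that step's reaction energy at ωB97M-V/def2-TZVP as the one at M06-2X/def2-TZVP plus 1.8 kcal/mol, give or take 0.6 kcal/mol (how far that span reaches from its median); the margin is on the shift between the two levels alone, not on how accurate either level is. On this step: -3.8 kcal/mol plus 1.8 kcal/mol gives -2.0 kcal/mol; at ωB97M-V/def2-TZVP the calculation gives -2.3 kcal/mol; the two values lie 0.3 kcal/mol apart, inside the margin.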